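Question: in `FC(F)(F)C[C@@:2]1([Cl:3])[N:5]=[N:9]1>>FC(F)(F)C[C:2][Cl:3].[N:5]#[N:9]`, which bonds have to be broken and made between the labelled atoms, what do those atoms carry, and what barrier does the step have? The step drawn here, read from left to right, is a loss of dinitrogen from a diazirine to a carbene.

The bonds to be broken are C2-N5 and C2-N9. Nothing new is joined: every bond of the products already stands in the reactant. N5-N9 rises from the double bond drawn in the ring to the triple bond drawn in the product. C2-Cl3 is drawn as a single bond on both sides of the arrow.

The reactant, `FC(F)(F)C[C:2]1([Cl:3])[N:5]=[N:9]1`, is a neutral molecule with a three-membered ring of C2, N5 and N9. Each ring nitrogen is bonded to C2 and to the other nitrogen, and carries no further group. C2 is the saturated ring atom and has four bonds: to N5, to N9, to Cl3 and to an unlabelled methylene carbon. Cl3 is bonded to C2 alone. The methylene carbon carries a trifluoromethyl group, and none of the bonds of this side chain changes as drawn. All atoms of the reactant are drawn without formal charge.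

One molecule goes in and two come out, and the ring is gone. In `[N:5]#[N:9]`, N5 and N9 are joined to each other alone, and in `FC(F)(F)C[C:2][Cl:3]`, C2 now bears two bonds, to Cl3 and to the methylene carbon.

Gas phase, electronic energies, barriers from the reactant at its lowest located minimum; the geometries come from B3LYP-D3(BJ)/def2-SVP. The barrier of this step: 34.8 kcal/mol at B3LYP-D3(BJ)/def2-SVP; 35.5 kcal/mol at ωB97M-V/def2-TZVP; the move, +0.7 kcal/mol. For that change the class's median is +1.3 kcal/mol over 56 steps computed alike; eight of ten lie between -0.2 kcal/mol and +2.7 kcal/mol; this step lies inside that span. For a next step of this class computed alike: add the class's median to the barrier at B3LYP-D3(BJ)/def2-SVP and allow for 1.5 kcal/mol: in eight of ten or more of these steps the sum lay that near the barrier at ωB97M-V/def2-TZVP. For this step too the sum came within the allowance: 36.1 kcal/mol, 0.6 kcal/mol from its barrier at ωB97M-V/def2-TZVP; taken as it is, the barrier at B3LYP-D3(BJ)/def2-SVP misses that at ωB97M-V/def2-TZVP by 0.7 kcal/mol; this step is one of the 56 steps counted.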